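`C[C@H:8]1[CH:7]=[C:2](CC#N)[CH2:6][S:1]1(=O)=O>>C/[CH:8]=[CH:7]/[C:2](CC#N)=[CH2:6].O=[S:1]=O`

`C[Si](C)(C)O[C:2]1=[CH:7][C@@H:8](C)[S:1](=O)(=O)[CH2:6]1>>C[Si](C)(C)O[C:2](/[CH:7]=[CH:8]/C)=[CH2:6].O=[S:1]=O`

Taken from left to right as drawn, each of the two reactions is a cheletropic loss of sulfur dioxide from a 3-sulfolene to a diene.

In the cyanomethyl member and the trimethylsiloxy member alike, the left-hand side is one molecule, built around a five-membered ring that contains a single sulfur atom bearing two oxygen atoms. Within that ring, S1 is bonded to C6 and C8, C8 carries a methyl group, and a double bond joins C7 and C2. The right-hand side of each reaction consists of two separate molecules: sulfur dioxide, made up of S1 and its two oxygen atoms, and an open-chain diene. The bonds C8-S1 and C6-S1 are gone, and the ring with them. C8-C7 rises to a double bond and C2-C6 rises to a double bond, while C7-C2 drops to a single bond. The group that differs stands on C2: in the cyanomethyl member it is a cyanomethyl group, attached through its methylene carbon, and in the trimethylsiloxy member a trimethylsiloxy group, attached through its oxygen atom. On the left-hand side, C2 is a ring carbon of the double bond, and the group stands directly on this atom whose bonds change, two bonds from S1. On the right-hand side, the group occupies C2 as an inner carbon of the diene, between C6 and C7.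

Lower means further towards the negative; at 1.0 kcal/mol or less apart, two reaction energies are too close to call; right-hand side less left-hand side, taken between the separate, relaxed molecules of the two sides: that is either member's reaction energy; the reaction energies compared are electronic ones, for the gas phase; reactants and products keep the structures optimised at B3LYP-D3(BJ)/def2-SVP, at whichever level their energy is computed.

For the reaction energy at B3LYP/def2-SVP the calculation returns -0.6 kcal/mol for the cyanomethyl member and 0.1 kcal/mol for the trimethylsiloxy member; with a difference of 0.7 kcal/mol no lower member is named.

The reaction energies at B3LYP-D3(BJ)/def2-SVP are 7.2 kcal/mol (the cyanomethyl member) and 8.6 kcal/mol (the trimethylsiloxy member); the cyanomethyl member's reaction energy is the lower of the two, by 1.4 kcal/mol.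

Subtracting the cyanomethyl member's reaction energy from the trimethylsiloxy member's gives the energy of a formal exchange: the trimethylsiloxy member's reaction forwards, the cyanomethyl member's backwards.

The step from B3LYP/def2-SVP to B3LYP-D3(BJ)/def2-SVP changes the reaction energy of the cyanomethyl member by +7.8 kcal/mol and that of the trimethylsiloxy member by +8.5 kcal/mol; the difference reads +0.7 kcal/mol at B3LYP/def2-SVP and +1.4 kcal/mol at B3LYP-D3(BJ)/def2-SVP and so changes by 0.7 kcal/mol.

The count for this class covers 438 pairs built from 294 reactions: a reaction energy shifts by 7.8 kcal/mol in the median, a difference by 0.4 kcal/mol (sizes only); eight in ten differences change by 1.1 kcal/mol at most; a lower member can be named at B3LYP/def2-SVP in 334 pairs: at B3LYP-D3(BJ)/def2-SVP the same member is lower in 312, the other in none, and the call is too close in 22; this pair was itself counted for the class.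

If a further pair from the class is to be judged, carry the difference at B3LYP/def2-SVP over unchanged; eight times out of ten the difference at B3LYP-D3(BJ)/def2-SVP lies within 1.1 kcal/mol of that; in 312 of the 334 ranked pairs the lower member stays the same; one reaction energy alone shifts by 7.8 kcal/mol in the median, at least double the 0.4 kcal/mol of a difference; what is measured is the change of level, not the error of either level.

This pair's own difference changes by 0.7 kcal/mol between the two settings, within the rule's 1.1 kcal/mol; no ranking can be given at B3LYP/def2-SVP; at B3LYP-D3(BJ)/def2-SVP the cyanomethyl member is the lower.

How often such an estimate holds was counted on some computed cases of the class; for further cases it may hold less often.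

With the geometries unchanged, a better level, ωB97M-V/def2-TZVP, gives reaction energies of +16.1 kcal/mol for the cyanomethyl member and +16.6 kcal/mol for the trimethylsiloxy member.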